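The bonds to be made and broken, named by their atom labels, belong to this reaction: `CO[C:9]1=[CH:6][CH:2]=[CH:3]C1.N#C[C:8]#[C:4]C#N>>CO[C@:9]12C[C@H:3]([CH:2]=[CH:6]1)[C:4](C#N)=[C:8]2C#N`. As drawn, from left to right, this step is a Diels-Alder reaction with an alkyne as the dienophile.

C9-C8 and C3-C4 are the new bonds on the product side, and no pair of bonded atoms comes apart. Two molecules stand on the left. One is a five-membered carbon ring with a methoxy group on C9; its double bonds are C9-C6 and C2-C3, joined through C6-C2, and a methylene carbon closes the ring between C3 and C9. The other is an open-chain alkyne, with C8-C4 as its triple bond and a cyano group on each of C8 and C4. One bicyclic molecule stands on the right. In it, C9-C6 drops to a single bond, C2-C3 drops to a single bond, and C6-C2 rises to a double bond, while C8-C4 is now a double bond. A six-membered ring runs through C9, C6, C2, C3, C4 and C8, and the methylene carbon bridges C9 and C3 across it. C9 carries the methoxy group and C3 one hydrogen, and the drawing marks both as stereocentres.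

The energies are electronic, in the gas phase; one set of geometries, optimised at B3LYP-D3(BJ)/def2-SVP, serves both levels; reaction energies are differences between the separate, relaxed molecules of the two sides. The reaction energy of this step is -26.4 kcal/mol at B3LYP/def2-SVP, -36.0 kcal/mol at B3LYP-D3(BJ)/def2-SVP; the shift is -9.6 kcal/mol. Within the class, over 121 counted steps, shifts run from -10.8 kcal/mol to -6.9 kcal/mol in eight cases of ten, with a median of -8.6 kcal/mol; among those counted, this step lies inside that span. On a further step of the class, the class's rule gives its reaction energy at B3LYP-D3(BJ)/def2-SVP as the one at B3LYP/def2-SVP less 8.6 kcal/mol, usually to within 2.2 kcal/mol, that span's farthest reach from its median; the margin tells how well the one level can stand in for the other in this class, not how accurate either is. Worked on this step, -26.4 kcal/mol less 8.6 kcal/mol makes -35.0 kcal/mol; the value computed at B3LYP-D3(BJ)/def2-SVP is -36.0 kcal/mol; the difference, 1.0 kcal/mol, is inside the margin.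

How often such an estimate holds was counted on some computed cases of the class; for further cases it may hold less often.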